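How high is the barrier that this step must cross? The answer begins with the drawing: `[Pd+:6]([c:3]1ncc(C(/N=c2\sn3c(n2)nc(cc3OCC)OCC)=O)cc1)(<-[P:2](C(C)(C)C)(C(C)(C)C)C)<-[OH:4][B-:5]([c:1]1cccs1)(O)O>>[Pd:6]([c:1]1cccs1)([c:3]1ncc(C(=O)/N=c2/nc3nc(OCC)cc(n3s2)OCC)cc1)(<-[OH:4][B:5](O)O)<-[P:2](C)(C(C)(C)C)C(C)(C)C`. OrbMol v2 (a neural network potential) gave the energies and coordinates. At the start, Pd6 carries C3 of a pyridine ring, and the far side of that ring bears a carbonyl group joined through an imine nitrogen to a fused ring pair holding sulfur and ethoxy groups. P2 belongs to di-tert-butylmethylphosphine. The remaining bond from Pd6 runs to O4, and O4 is bonded in turn to B5, which also holds hydroxy groups and C1 of a thiophene ring. The drawing places a positive charge on Pd6 and a negative charge on B5, and the end form carries neither charge. The group that moves is the thiophene ring, while O4 stays on Pd6 and keeps its bond to B5. The step is the transmetalation of an aryl boronate to palladium. Its bond changes are compact. Pd6-C1 forms and C1-B5 breaks. C1 already touches Pd6 at the start, though the drawing shows no bond between the two.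

The drawing leaves several matters open. Which atoms face each other around the metal at the crossing? How far has the exchange of bonds gone by then? What becomes of the geometry at B5, and what happens to the Pd6-P2 bond as the thiophene ring arrives?

The arrangement answers first. Around Pd6, C1 faces P2 and O4 faces C3 at the transition state. The angle P2-Pd6-C1 is 176° in the transition structure and 173° in the form it reaches. The exchanging bonds come next. Pd6-C1 stands at 2.11 Å at the transition state, against 2.33 Å in the form it leaves and 2.03 Å in the form it reaches. C1-B5 is 1.65 Å in the form it leaves and 2.05 Å in the transition structure. The boron end follows. B5-O4 moves from 1.55 Å in the form it leaves to 1.48 Å in the transition state and to 1.40 Å in the form it reaches. The sum of the three oxygen-boron-oxygen angles at B5 moves from 330° through 345° in the transition state to 360°. The remaining ligands complete the picture. The angle C3-Pd6-C1 goes from 104° in the form it leaves to 92° in the transition state and to 85° in the form it reaches. In the form it leaves Pd6-P2 is 2.29 Å, at the transition state 2.33 Å, in the form it reaches 2.39 Å. The potential was built to copy ωB97M-V in def2-TZVPD.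

With the geometry in hand, the energies remain. Barriers count from the starting form, in gas-phase electronic energy, where nothing else is named. The path passes through a saddle point 9.7 kcal/mol above the start in electronic energy, and the same crossing carries a free energy barrier of 9.2 kcal/mol at 298 K (low modes treated after Grimme). The barrier is that of one starting conformer. The step ends 6.9 kcal/mol below its start in electronic energy, and in free energy at 298 K the end lies at -7.2 kcal/mol against the start. The profile also holds a barrier of 16.6 kcal/mol in electronic energy for the way back. This is a single step of the cycle, from a complex taken as already formed.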